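`C[C:1]1=[C:8](C2CCC2)[CH2:9][C:2](=O)[O:5][CH2:7]1>>C[C:1]([C:8](C1CCC1)=[CH2:9])=[CH2:7].O=[C:2]=[O:5]`

`C[C:1]1=[C:8](F)[CH2:9][C:2](=O)[O:5][CH2:7]1>>C[C:1]([C:8](F)=[CH2:9])=[CH2:7].O=[C:2]=[O:5]`

Taken from left to right as drawn, each of the two reactions is a retro-hetero-Diels-Alder loss of carbon dioxide from a 3,6-dihydro-2-pyranone to a diene.

The two structures differ in one group: a cyclobutyl ring on C8 in the cyclobutyl member, a fluorine atom on C8 in the fluoro member. The left-hand side of each reaction is one molecule, a six-membered ring through C1, C8, C9, C2, O5 and C7, with a double bond between C1 and C8 and a carbonyl group at C2. The right-hand side is two molecules: carbon dioxide, which holds C2 and O5, and an open-chain diene with the carbon chain C7, C1, C8, C9. The same bonds change in both members. C9-C2 breaks and C7-O5 breaks. C9-C8, C1-C7 and O5-C2 each rise to a double bond. C8-C1 drops to a single bond. The changed group is bonded to C8 on both sides, an atom whose bonds change. On the left-hand side C8 is a ring atom next to C9, the atom that loses its bond to C2; on the right-hand side C8 is an inner carbon of the diene, between C1 and C9.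

Reactants and products keep the structures optimised at B3LYP-D3(BJ)/def2-SVP, at whichever level their energy is computed; reaction energies are ranked with their signs, the more negative being the lower, and not ranked at 1.0 kcal/mol or less apart; for both members the reaction energy is taken between the separate, relaxed molecules of the two sides, right-hand side less left-hand side; the four reaction energies are electronic energies, computed for the gas phase. At B3LYP-D3(BJ)/def2-SVP the cyclobutyl member shows a reaction energy of 3.9 kcal/mol, the fluoro member one of 1.7 kcal/mol; the difference comes to 2.2 kcal/mol, and the lower value belongs to the fluoro member. The cyclobutyl member's reaction energy at ωB97M-V/def2-TZVP amounts to 2.6 kcal/mol, the fluoro member's to 0.7 kcal/mol; the fluoro member's reaction energy is the lower of the two, by 1.9 kcal/mol. The difference, the fluoro member's reaction energy less the cyclobutyl member's, is what a formal exchange would cost or give: the fluoro member's reaction forwards together with the cyclobutyl member's backwards. As the level changes, the cyclobutyl member's reaction energy shifts by -1.3 kcal/mol, the fluoro member's by -1.0 kcal/mol; the difference between the two changes by 0.3 kcal/mol, from -2.2 kcal/mol to -1.9 kcal/mol. For this class the count runs over 388 pairs, which draw on 307 reactions: the median sizes are 1.3 kcal/mol for the shift of a reaction energy and 0.4 kcal/mol for the change of a difference; in eight pairs out of ten the change stays at 1.3 kcal/mol or less; for the 286 pairs that can be ranked at B3LYP-D3(BJ)/def2-SVP, the ranking at ωB97M-V/def2-TZVP is the same in 255, reversed in none and too close to call in 31; the pairs counted for the class include this pair. On a further pair from this class, carry the difference at B3LYP-D3(BJ)/def2-SVP over unchanged; eight times out of ten the difference at ωB97M-V/def2-TZVP lies within 1.3 kcal/mol of that; in 255 of the 286 ranked pairs the lower member stays the same; one reaction energy alone shifts by 1.3 kcal/mol in the median, at least double the 0.4 kcal/mol of a difference; the counts compare one setting with the other and give no verdict on either level. The rule, applied to this pair, misses by 0.3 kcal/mol, within the 1.3 kcal/mol allowed; at B3LYP-D3(BJ)/def2-SVP as at ωB97M-V/def2-TZVP, the lower reaction energy belongs to the fluoro member.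

How often such an estimate holds was counted on some computed cases of the class; for further cases it may hold less often.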